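`C[S@@+:1]([CH2-:7])[CH2:8][CH2:2]CC#N`

Which bonds have to be made and broken between H2, C2, C7, C8 and S1 in `C[S@@+:1]([CH2-:7])[CH2:8][CH2:2]CC#N>>C[S:1][CH3:7].N#CC[CH:2]=[CH2:8]`?

As drawn, from left to right, this step is an alpha',beta elimination of a free sulfonium ylide over five centres, the ylide carbon taking the beta hydrogen, giving an alkene and a sulfide.

H2-C7 forms; H2-C2 and C8-S1 break; C2-C8 rises to a double bond.

What is the reactant? `[CH2-:7][S@+:1](C)[CH2:8][CH2:2]CC#N` is a sulfonium ylide. S1 carries a formal positive charge and three carbons: a methyl group, C7 and C8. C7 is a methylene carbon with a formal negative charge. C8, also a methylene carbon, is joined to C2, which holds H2, a second hydrogen and a cyanomethyl group.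

What comes out? `C[S:1][CH3:7]` is dimethyl sulfide, neutral at S1, with H2 completing a methyl group at C7. `[CH2:8]=[CH:2]CC#N` is a nitrile whose alkene has C8 as its methylene end.

What do the reacting atoms form at the saddle point? S1, C7, H2, C2 and C8 stand in a ring of five atoms.

No structure was relaxed in a solvent model: each such model acts on the gas-phase geometries as they are; every barrier here is an electronic energy at B3LYP-D3(BJ)/def2-SVP; barriers are heights above the reactant at its lowest located minimum.

For this step a barrier of 8.2 kcal/mol in the gas phase stands beside one of 11.3 kcal/mol in a conductor-like polarizable continuum model of acetonitrile: the change of medium shifts the barrier by +3.1 kcal/mol.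

In the class as counted, 62 steps, the same change of medium shifts the barrier by +1.2 kcal/mol in the median, and by +0.3 kcal/mol to +2.2 kcal/mol in eight of ten; this step is one of the counted; it lies above that span.

If a further step of this class is in question, the barrier in the gas phase plus 1.2 kcal/mol serves as the estimate of the one in the conductor-like model of acetonitrile; the margin that goes with the estimate is 1.0 kcal/mol (so far does the span reach from its median); what the margin covers is the shift's spread among the counted steps, not a model's error; the margin of this class is larger than half of its median shift (1.0 kcal/mol against 1.2 kcal/mol): in eight of ten counted steps the barrier shifts the same way, by +0.3 kcal/mol at one end and +2.2 kcal/mol at the other, so the class gives the direction and not the size.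

Worked through for this step, 8.2 kcal/mol plus 1.2 kcal/mol equals 9.4 kcal/mol; the barrier computed in the conductor-like model of acetonitrile is 11.3 kcal/mol; the two lie 1.9 kcal/mol apart, outside the margin; the barrier in the gas phase, left as it is, lies 3.1 kcal/mol from the value computed in the conductor-like model of acetonitrile. On the same geometries the more reliable ωB97M-V/def2-TZVP gives this step a gas-phase barrier of 18.1 kcal/mol.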